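Follow the reaction `COC(=O)[C:1](C#N)=[N+:8]=[N-:4].C/[N:9]=[CH:6]/CCC#N>>COC(=O)[C@@:1]1(C#N)[N:8]=[N:4][N:9](C)[C@@H:6]1CCC#N` along its path from the reactant end to the product end, and state where the transition state lies and how high it stands.

On the left stands the diazo compound `COC(=O)[C:1](C#N)=[N+:8]=[N-:4]`. Its carbon C1 carries two groups, the methyl ester group and a cyano group, and it bears no hydrogen. C1 is drawn with a double bond to N8, N8 carries the formal positive charge, and N8 is drawn with a double bond to the terminal nitrogen N4, which carries the formal negative charge. The second partner is the imine `C/[N:9]=[CH:6]/CCC#N`. Its nitrogen N9 carries a methyl group, and its carbon C6 carries one hydrogen and a chain of two methylene groups that ends in a second cyano group. N9 and C6 are joined by a double bond.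

The product `COC(=O)[C@@:1]1(C#N)[N:8]=[N:4][N:9](C)[C@@H:6]1CCC#N` holds a ring of five atoms, which runs C1, N8, N4, N9, C6 and back to C1. In this ring C1 still bears the ester group and the cyano group, N9 its methyl group, and C6 its hydrogen and its chain. Both formal charges are gone, and the product is drawn with a defined configuration at C1 and at C6. Two bonds form, C1-C6 and N4-N9, and they close the ring. C1-N8 drops to a single bond. C6-N9 drops to a single bond.

As drawn, from left to right, this step is a 1,3-dipolar cycloaddition of a diazo compound to an imine. The path runs in one stage. Unless the sentence names something else, read every energy as electronic energy at B3LYP-D3(BJ)/def2-SVP in the gas phase and every barrier as measured from the complex of the two partners. Bond orders are Wiberg bond orders in the IAO basis and charges are IAO charges.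

The atoms to watch are the pair C1 and C6 and the pair N4 and N9. 24% of the way along the stretch of the path in which the bonds change, the electronic energy at B3LYP-D3(BJ)/def2-SVP in the gas phase lies 28.6 kcal/mol above the complex of the two partners; C1-C6 measures 2.32 Å (bond order 0.20), N4-N9 measures 2.15 Å (0.22).

Where does the transition state lie on the stretch in which C1-C6 and N4-N9 form? The transition state comes at 40% of the stretch of the path in which the bonds change. What do C1-C6 and N4-N9 measure at the transition state? 40% of the way along the stretch of the path in which the bonds change, the electronic energy at B3LYP-D3(BJ)/def2-SVP in the gas phase lies 32.3 kcal/mol above the complex of the two partners; C1-C6 measures 2.11 Å (bond order 0.43), N4-N9 measures 1.96 Å (0.46). How high is the transition state through which C1-C6 and N4-N9 form? The climb to it comes out as a 32.3 kcal/mol barrier at B3LYP-D3(BJ)/def2-SVP in the gas phase, in electronic energy, above the complex of the two partners. Beside this stands a 33.1 kcal/mol barrier at ωB97M-V/def2-TZVP//B3LYP-D3(BJ)/def2-SVP in the gas phase, in electronic energy, above the complex of the two partners. Judged by C1-C6 and N4-N9, is the transition state early, central or late? Early or late is judged here by the bond orders: on average the two forming bonds have come 41% of their way at the transition state (early under 40%, late over 60%), which makes it central; the place on the way, in per cent of the stretch, is a second measure.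

The bonds to look at next are again C1-C6 and N4-N9. 77% of the way along the stretch of the path in which the bonds change, the electronic energy at B3LYP-D3(BJ)/def2-SVP in the gas phase lies 9.9 kcal/mol above the complex of the two partners; C1-C6 measures 1.65 Å (bond order 0.89), N4-N9 measures 1.53 Å (0.96).

The point at 77% of that stretch is not the path's end: its energy stands 13.6 kcal/mol above the minimum at the product end of the path. The step has a reaction energy of -3.7 kcal/mol at B3LYP-D3(BJ)/def2-SVP in the gas phase, in electronic energy, between the minima at the two ends of the path.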